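`Br[c:9]1[cH:4][cH:6]o[cH:8]1.C/[CH:2]=[CH:7]/C=O`

Start with the bonds, and keep your eye on the labels. C6-C2 forms and C8-C7 forms; these are the two new bonds between the molecules. Inside the bromofuran `Br[c:9]1[cH:4][cH:6]o[cH:8]1`, C6-C4 drops to a single bond, C9-C8 drops to a single bond, and C4-C9 rises to a double bond. In the aldehyde `C/[CH:2]=[CH:7]/C=O`, C2-C7 drops to a single bond. Which groups ride along? The bromine stays on C9, the methyl group on C2 and the aldehyde group on C7. What you end up with is the oxygen-bridged bicycle `C[C@@H:2]1[C@@H:6]2O[C@@H:8]([C:9](Br)=[CH:4]2)[C@H:7]1C=O`.

What does the saddle point look like? The reacting atoms C6, C2, C7, C8, C9 and C4 form a ring of six atoms there, the approach is endo, and the aldehyde partner is s-cis. This saddle point and the minima on both sides of it were optimised at B3LYP-D3(BJ)/def2-SVP; each of the other levels you are about to meet is a single point on those geometries.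

Now you need a convention, and here it is: unless something else is named, an energy here is an electronic energy at B3LYP-D3(BJ)/def2-SVP in the gas phase, and a barrier is counted from the separated molecules.

The questions are these. How high is the barrier of this step? And by how much does the number differ when the level is exchanged and the geometries are kept?

Take the shifts one level at a time. In the calculation, going from B3LYP-D3(BJ)/def2-SVP to M06-2X/6-31G(d)//B3LYP-D3(BJ)/def2-SVP, in electronic energy in the gas phase, raises the barrier, counted from the separated molecules, by 1.3 kcal/mol. Next level: going from B3LYP-D3(BJ)/def2-SVP to ωB97X-D/def2-SVP//B3LYP-D3(BJ)/def2-SVP, in electronic energy in the gas phase, raises the barrier, counted from the separated molecules, by 3.0 kcal/mol. And with the triple-zeta basis set, going from B3LYP-D3(BJ)/def2-SVP to ωB97M-V/def2-TZVP//B3LYP-D3(BJ)/def2-SVP, in electronic energy in the gas phase, raises the barrier, counted from the separated molecules, by 4.8 kcal/mol.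

So what are the barriers themselves? The geometry's own level yields a 15.8 kcal/mol barrier in electronic energy above the separated molecules at B3LYP-D3(BJ)/def2-SVP in the gas phase. The first single point comes out as a 17.1 kcal/mol barrier in electronic energy above the separated molecules at M06-2X/6-31G(d)//B3LYP-D3(BJ)/def2-SVP in the gas phase. After that you have an 18.7 kcal/mol barrier in electronic energy above the separated molecules at ωB97X-D/def2-SVP//B3LYP-D3(BJ)/def2-SVP in the gas phase. The remaining one is a 20.5 kcal/mol barrier in electronic energy above the separated molecules at ωB97M-V/def2-TZVP//B3LYP-D3(BJ)/def2-SVP in the gas phase.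

And what about the reaction energy, product against the two reactants? Go through the levels in the same order. You begin with a reaction energy in electronic energy between the separate, relaxed molecules of the two sides at B3LYP-D3(BJ)/def2-SVP in the gas phase that comes to -7.8 kcal/mol. Then you find a reaction energy in electronic energy between the separate, relaxed molecules of the two sides at M06-2X/6-31G(d)//B3LYP-D3(BJ)/def2-SVP in the gas phase that comes to -13.9 kcal/mol. The third entry is a reaction energy in electronic energy between the separate, relaxed molecules of the two sides at ωB97X-D/def2-SVP//B3LYP-D3(BJ)/def2-SVP in the gas phase that comes to -13.6 kcal/mol. The series closes with a reaction energy in electronic energy between the separate, relaxed molecules of the two sides at ωB97M-V/def2-TZVP//B3LYP-D3(BJ)/def2-SVP in the gas phase that comes to -12.1 kcal/mol.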